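Which bonds have to be made and broken in this step, and between which labelled atoms? Read them off the reaction as drawn: `Cl[C:1]([CH:6]=[CH2:5])=[CH2:2].N#CCOC(=O)[CH:8]=[CH2:9]>>N#CCOC(=O)[C@H:8]1[CH2:2][C:1](Cl)=[CH:6][CH2:5][CH2:9]1`. As drawn, from left to right, this step is a Diels-Alder reaction.

What are you looking at on the left? One molecule is a four-carbon diene: C2 is doubly bonded to C1, C1 is singly bonded to C6, and C6 is doubly bonded to C5. The other is an ester: C8 carries its carbonyl carbon and is doubly bonded to C9, and its alcohol part is a methylene bearing a cyano group.

What is new on the right? C5-C9 forms and C2-C8 forms, two new carbon-carbon bonds. Does anything break? No bond is broken outright: C1-C2 drops to a single bond, C5-C6 drops to a single bond, C9-C8 drops to a single bond, and C6-C1 rises to a double bond. The product is a single molecule with a ring of six carbons, running C8, C2, C1, C6, C5, C9.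

And what sits at the reacting atoms? C1 bears a chlorine, C6 one hydrogen, and C2, C5 and C9 two hydrogens each. C8 bears one hydrogen and the ester group, and you see it drawn as a stereocentre.

All energies are electronic energies in the gas phase; a reaction energy is the difference between the separate, relaxed molecules of the two sides; the geometries come from B3LYP-D3(BJ)/def2-SVP and stay the same at both levels. This step's reaction energy reads -46.0 kcal/mol at M06-2X/def2-TZVP and -47.9 kcal/mol at ωB97M-V/def2-TZVP: the reaction energy shifts by -1.9 kcal/mol. Within the class, over 4,069 counted steps, the shift has a median of -2.7 kcal/mol, eight of ten from -4.1 kcal/mol to -1.8 kcal/mol; among those counted, this step lies inside that span. For a further step of this class, take 2.7 kcal/mol off its reaction energy at M06-2X/def2-TZVP to estimate the one at ωB97M-V/def2-TZVP, give or take 1.4 kcal/mol, that span's farthest reach from its median; it is the shift's spread that the margin measures: how near either level comes to the true value is another matter. For this step the rule yields -46.0 kcal/mol less 2.7 kcal/mol, that is -48.7 kcal/mol, where ωB97M-V/def2-TZVP gives -47.9 kcal/mol, a gap of 0.8 kcal/mol, inside the margin.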